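`COc1ccc([C@H:2]2[N:3]=[C:7](OC)[CH2:5]2)cc1`

The bonds to be made and broken lie among four atoms, C2, N3, C5 and C7, in the step `COc1ccc([C@H:2]2[N:3]=[C:7](OC)[CH2:5]2)cc1>>COc1ccc(/[CH:2]=[N:3]\[C:7](OC)=[CH2:5])cc1`. As drawn, from left to right, this step is a four-electron ring opening of a 1-azetine. The one bond that breaks is C5-C2. Among the same four atoms, three other bonds change their order. C5-C7 rises to a double bond. N3-C2 rises to a double bond. C7-N3 drops to a single bond. Between atoms that start apart, the drawings show no new bond at all, so the whole list of changes stays inside this set of four atoms.

The reactant holds a four-membered ring of one nitrogen and three carbons. Reading around that ring gives C2, N3, C7 and C5, with C5 joined back to C2. C2 is the one stereocentre of the reactant. It bears a hydrogen and an aryl group, a phenyl ring with a methoxy group at the position opposite the point of attachment. N3 carries no substituent: its two neighbours are C2 and C7, and C7 is the partner of its double bond. C7 bears a methoxy group, attached through its oxygen. C5 is a methylene group, with two hydrogens, and its neighbours are C2 and C7.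

The product holds no four-membered ring. Its reacting atoms form an open chain that runs from C2 through N3 and C7 to C5, with double bonds at N3-C2 and C5-C7 and a single bond at C7-N3. Every group stays on the atom that carried it. The aryl group and the hydrogen remain on C2, which is no stereocentre in the product. The methoxy group remains on C7, and C5 is now a methylene end of the chain.

The two drawings fix the two ends of the change. How far each bond has come at any point between them is a matter for the path itself.

Counted from the minimum at the reactant end of the path, the energies are electronic, at B3LYP-D3(BJ)/def2-SVP in the gas phase; how far a bond has come is measured by the share made of its change in Wiberg bond order from end to end of the path. This step's barrier is 36.0 kcal/mol and its reaction energy +2.9 kcal/mol. At the saddle point C5-C2 measures 2.23 Å (bond order 0.49). The breaking bond has come 51% of its way at the saddle point; the 284 steps of its class computed alike show a median of 46%, eight of ten between 44% and 50%: this step lies at the upper edge of that span, within a point of its end. Halved at the median of their reaction energies, -6.2 kcal/mol, these steps show a median of 45% at the saddle points of the more downhill half and of 47% in the other half: in this class the bonds have come less far at the saddle points of the more downhill steps; this step is of the less downhill half. Three classes computed alike, in the order of their median reaction energies, each with that median and with the median of how far the bonds have come at its saddle points: 149 steps of the kind a 1,3-dipolar cycloaddition of a nitrile imine to an alkyne: -107.9 kcal/mol, 15%; 251 steps of the kind a [2+2] cycloaddition of two ketenes to a 4-alkylidene beta-lactone (the diketene type): -30.8 kcal/mol, 33%; this step's own class, 284 steps: -6.2 kcal/mol, 46%. Eight of ten or more of the steps of this step's class keep within 4 points of its median; allow for as much on a next step of the class; less far the more downhill that next step is.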